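As drawn, the ketene `C[C:9](Cl)=[C:6]=O` has a methyl group and a chlorine atom on its terminal carbon C9, and that carbon is doubly bonded to C6, which carries the ketene oxygen. The aldehyde `COC(=O)OC[CH:8]=[O:1]` has a hydrogen atom and a methylene group on its carbonyl carbon C8. That methylene group leads through an oxygen atom to the carbonate group, and the carbonyl oxygen is O1. The reaction under discussion joins these two molecules: `C[C:9](Cl)=[C:6]=O.COC(=O)OC[CH:8]=[O:1]>>COC(=O)OC[C@@H:8]1[C@:9](C)(Cl)[C:6](=O)[O:1]1`. Two bonds must form, C9-C8 and C6-O1, while C9-C6 drops to a single bond and C8-O1 drops to a single bond. The product of either path is a four-membered lactone. The methyl group and the chlorine atom stay together on one ring carbon, and the carbonate chain stands on the next. Both paths make these same bonds, and they part in the configuration at C9. One path goes by the name cis lactone, `COC(=O)OC[C@H]1OC(=O)[C@@]1(C)Cl`, and the other by the name trans lactone, `COC(=O)OC[C@H]1OC(=O)[C@]1(C)Cl`.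

The forecaster expected the electronic factors of the two paths to be nearly identical. It reasoned that the difference would rest on how the chain on C8 meets the two groups on C9 during the approach. The forecaster judged the methyl group to be the more space-demanding of these two groups and the chlorine atom to be the more compact. The forecaster reasoned that the approach leading to the cis lactone would keep the methyl group away from the carbonate chain during bond formation, whereas the trans lactone path would have to pass the methyl group by that chain. The forecaster expected that the cis lactone path would have the lower barrier.

Barriers are counted from the separated molecules; unless something else is named they are given in electronic energy, in the gas phase, at ωB97M-V/def2-TZVP//B3LYP-D3(BJ)/def2-SVP. On the height of the two barriers, the blind forecast that the cis lactone path would have the lower barrier does not hold: the barrier in electronic energy above the separated molecules at ωB97M-V/def2-TZVP//B3LYP-D3(BJ)/def2-SVP in the gas phase on the cis lactone path, 24.4 kcal/mol, and that on the trans lactone path, 24.8 kcal/mol, are about the same.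

How far have the two new bonds come at each transition state? By bond order is meant the Wiberg bond order in the IAO basis, at B3LYP-D3(BJ)/def2-SVP. Taking the paths in turn, the optimised structure has 2.62 Å for C9-C8 and 1.60 Å for C6-O1 at the transition state of the cis lactone path. In bond order, C9-C8 stands at 25% of its change in bond order, and C6-O1 stands at 57% of its change in bond order. C6-O1 is further along than C9-C8 at the transition state of the cis lactone path, and the transition state of the cis lactone path is central.

The other optimised structure has 2.39 Å for C9-C8 and 1.81 Å for C6-O1 at the transition state of the trans lactone path. In bond order, C9-C8 stands at 26% of its change in bond order, and C6-O1 stands at 38% of its change in bond order. The transition state of the trans lactone path is early.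

Returning to the two barriers, the barrier in electronic energy above the separated molecules at ωB97M-V/def2-TZVP//B3LYP-D3(BJ)/def2-SVP in the gas phase of the trans lactone path and that of the cis lactone path lie 0.4 kcal/mol apart, which counts as about the same. The cis lactone path and the trans lactone path lie too close to name a winner.

What do the forming bonds look like side by side? For the carbon-carbon bond, C9-C8 at the transition state of the cis lactone path, 2.62 Å, is longer than that bond at the transition state of the trans lactone path, 2.39 Å, and the share of its change in bond order that C9-C8 has made at the transition state of the cis lactone path, 25%, and that at the transition state of the trans lactone path, 26%, are about the same. For the carbon-oxygen bond, C6-O1 at the transition state of the cis lactone path, 1.60 Å, is shorter than that bond at the transition state of the trans lactone path, 1.81 Å, and the share of its change in bond order that C6-O1 has made at the transition state of the cis lactone path, 57%, is larger than that at the transition state of the trans lactone path, 38%.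

Turning to the two products, the reaction energy in electronic energy between the separate, relaxed molecules of the two sides at ωB97M-V/def2-TZVP//B3LYP-D3(BJ)/def2-SVP in the gas phase on the cis lactone path, -40.6 kcal/mol, and that on the trans lactone path, -39.9 kcal/mol, are about the same. One further pair of barriers remains to be set down: the barrier in electronic energy above the separated molecules at B3LYP-D3(BJ)/def2-SVP in the gas phase on the trans lactone path, 20.1 kcal/mol, is higher than that on the cis lactone path, 18.4 kcal/mol.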